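`Clc1cccc(C[C:5]#[CH:4])c1.Cl[B:1](Cl)[Cl:6]`

The terminal alkyne carbon C4 carries one hydrogen, and its neighbour C5 carries a methylene group that links it to a benzene ring with a chlorine meta to that link. The boron atom B1 carries three chlorines, and Cl6 is one of them. The reaction as drawn is `Clc1cccc(C[C:5]#[CH:4])c1.Cl[B:1](Cl)[Cl:6]>>Clc1cccc(C/[C:5](=[CH:4]/[B:1](Cl)Cl)[Cl:6])c1`. Reading the two sides, C4-B1 and C5-Cl6 form and B1-Cl6 breaks, while C4-C5, triple on the left, is drawn double on the right. In the product, boron stands on C4 with two chlorines left, and Cl6 stands on C5, the carbon with the methylene group. The step drawn here, read from left to right, is a haloboration of an alkyne, boron and the halogen adding to one side over four centres. The saddle point and the minima on both sides were optimised at B3LYP-D3(BJ)/def2-SVP, and every other level named below is a single-point energy on those structures. How high is the barrier to this addition, and what reaction energy goes with it? How far do these two numbers differ from one level to the next?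

Unless something else is named, an energy here is an electronic energy at B3LYP-D3(BJ)/def2-SVP in the gas phase and a barrier is counted from the separated molecules. The alkyne and the boron halide face a barrier that comes to 8.6 kcal/mol above the separated molecules, in electronic energy at B3LYP-D3(BJ)/def2-SVP in the gas phase. Overall the step carries a reaction energy of -24.3 kcal/mol between the separate, relaxed molecules of the two sides, in electronic energy at B3LYP-D3(BJ)/def2-SVP in the gas phase.

The first single-point level in the series gives a barrier that comes to 12.8 kcal/mol above the separated molecules, in electronic energy at B3LYP/6-31G(d)//B3LYP-D3(BJ)/def2-SVP in the gas phase. Alongside it stands a reaction energy of -19.7 kcal/mol between the separate, relaxed molecules of the two sides, in electronic energy at B3LYP/6-31G(d)//B3LYP-D3(BJ)/def2-SVP in the gas phase. Set against B3LYP-D3(BJ)/def2-SVP, B3LYP/6-31G(d)//B3LYP-D3(BJ)/def2-SVP raises the barrier, counted from the separated molecules, by 4.2 kcal/mol; both barriers are in electronic energy in the gas phase.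

The next level keeps that functional and exchanges the basis set. The calculation now arrives at a barrier that comes to 15.5 kcal/mol above the separated molecules, in electronic energy at B3LYP/def2-SVP//B3LYP-D3(BJ)/def2-SVP in the gas phase. Beside this barrier comes a reaction energy of -17.4 kcal/mol between the separate, relaxed molecules of the two sides, in electronic energy at B3LYP/def2-SVP//B3LYP-D3(BJ)/def2-SVP in the gas phase. Set against B3LYP-D3(BJ)/def2-SVP, B3LYP/def2-SVP//B3LYP-D3(BJ)/def2-SVP raises the barrier, counted from the separated molecules, by 6.9 kcal/mol; both barriers are in electronic energy in the gas phase.

The third single point returns to the functional of the geometry's own level and exchanges the basis set alone. This step then shows a barrier that comes to 11.3 kcal/mol above the separated molecules, in electronic energy at B3LYP-D3(BJ)/def2-TZVP//B3LYP-D3(BJ)/def2-SVP in the gas phase. The two sides of the reaction are separated by a reaction energy of -21.7 kcal/mol between the separate, relaxed molecules of the two sides, in electronic energy at B3LYP-D3(BJ)/def2-TZVP//B3LYP-D3(BJ)/def2-SVP in the gas phase. Set against B3LYP-D3(BJ)/def2-SVP, B3LYP-D3(BJ)/def2-TZVP//B3LYP-D3(BJ)/def2-SVP raises the barrier, counted from the separated molecules, by 2.7 kcal/mol; both barriers are in electronic energy in the gas phase.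

Two further functionals remain, and they share one basis set. The first of them assigns the step a barrier that comes to 13.0 kcal/mol above the separated molecules, in electronic energy at M06-2X/6-311+G(d,p)//B3LYP-D3(BJ)/def2-SVP in the gas phase. With it goes a reaction energy of -20.1 kcal/mol between the separate, relaxed molecules of the two sides, in electronic energy at M06-2X/6-311+G(d,p)//B3LYP-D3(BJ)/def2-SVP in the gas phase. Set against B3LYP-D3(BJ)/def2-SVP, M06-2X/6-311+G(d,p)//B3LYP-D3(BJ)/def2-SVP raises the barrier, counted from the separated molecules, by 4.4 kcal/mol; both barriers are in electronic energy in the gas phase. The second assigns the step a barrier that comes to 11.9 kcal/mol above the separated molecules, in electronic energy at ωB97X-D/6-311+G(d,p)//B3LYP-D3(BJ)/def2-SVP in the gas phase. Its counterpart for the whole step is a reaction energy of -21.9 kcal/mol between the separate, relaxed molecules of the two sides, in electronic energy at ωB97X-D/6-311+G(d,p)//B3LYP-D3(BJ)/def2-SVP in the gas phase. Set against B3LYP-D3(BJ)/def2-SVP, ωB97X-D/6-311+G(d,p)//B3LYP-D3(BJ)/def2-SVP raises the barrier, counted from the separated molecules, by 3.3 kcal/mol; both barriers are in electronic energy in the gas phase.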